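`C[C:3]#[CH:6].COc1cccc([S:2][OH:7])c1`

When the group on S2 is exchanged across eight members, how far does the barrier of this addition move, and what else moves with it? A sceptic begins with the reaction itself, here drawn for the 3-methoxyphenyl member: `C[C:3]#[CH:6].COc1cccc([S:2][OH:7])c1>>COc1cccc([S@@:2](/[CH:6]=[CH:3]/C)=[O:7])c1`.

What has to be known about the bonds? The alkyne `[CH:6]#[C:3]C` meets `COc1cccc([S:2][OH:7])c1`. Two bonds form, C6-S2 and C3-H7, and one breaks, O7-H7. C6 is the terminal carbon of the alkyne and C3 is the carbon that bears the methyl group. O7 stays on sulfur, and the product `C/[CH:3]=[CH:6]/[S@@:2](=[O:7])c1cccc(OC)c1` is drawn with a sulfur-oxygen double bond and with a double bond between C3 and C6, where the alkyne has a triple bond. All of this is drawn as one step. The eight members share these bonds and this alkyne, and their reacting atoms carry the same labels.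

What differs, then? The group on S2, and nothing else. It sits directly on the atom that takes up the new bond to C6. Three members attach a saturated carbon to S2: the dimethoxymethyl member `COC(OC)[S:2][OH:7]`, with two methoxy groups on that carbon, the cyclopentyl member `[OH:7][S:2]C1CCCC1` and the methyl member `C[S:2][OH:7]`. The cyclopentyl group is a ring of five carbons. The other five members attach a benzene ring to S2. The 3-methoxyphenyl and 3-chlorophenyl members, the latter being `OSc1cccc(Cl)c1`, have their ring substituent meta to sulfur. The 4-methoxyphenyl member `COc1ccc(SO)cc1` and the 4-(methoxycarbonyl)phenyl member `COC(=O)c1ccc(SO)cc1` have it para to sulfur. The pentafluorophenyl member `OSc1c(F)c(F)c(F)c(F)c1F` has fluorine on all five remaining ring carbons.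

How high is each barrier? One convention comes in at this point: the setting, unless another is named: electronic energy, ωB97M-V/def2-TZVP//B3LYP-D3(BJ)/def2-SVP, the gas phase, with a barrier measured from the separated molecules. For the eight members, the calculation runs in rising order of the barrier in electronic energy above the separated molecules at ωB97M-V/def2-TZVP//B3LYP-D3(BJ)/def2-SVP in the gas phase: the 3-methoxyphenyl member, 16.5 kcal/mol, and the 4-methoxyphenyl member, 16.6 kcal/mol, and the dimethoxymethyl member, 16.8 kcal/mol, and the methyl member, 16.9 kcal/mol, and the cyclopentyl member, 17.0 kcal/mol, and the 3-chlorophenyl member, 17.1 kcal/mol, and the 4-(methoxycarbonyl)phenyl member, 17.4 kcal/mol, about the same; the pentafluorophenyl member, 20.3 kcal/mol. Across the series the spread comes to a range of 3.8 kcal/mol between the lowest and the highest value of the barrier in electronic energy above the separated molecules at ωB97M-V/def2-TZVP//B3LYP-D3(BJ)/def2-SVP in the gas phase in the series. A second method supplies its own figure, a range of 3.5 kcal/mol between the lowest and the highest value of the barrier in electronic energy above the separated molecules at B3LYP-D3(BJ)/def2-SVP in the gas phase in the series.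

Which other quantity can stand beside these barriers? Take the reaction energy, sampling each kind of group. The ring with a meta methoxy group has a reaction energy for the 3-methoxyphenyl member of -28.7 kcal/mol in electronic energy between the separate, relaxed molecules of the two sides at ωB97M-V/def2-TZVP//B3LYP-D3(BJ)/def2-SVP in the gas phase. Among the saturated groups, one case carries a reaction energy for the methyl member of -29.8 kcal/mol in electronic energy between the separate, relaxed molecules of the two sides at ωB97M-V/def2-TZVP//B3LYP-D3(BJ)/def2-SVP in the gas phase. The ring with a para ester group carries a reaction energy for the 4-(methoxycarbonyl)phenyl member of -27.2 kcal/mol in electronic energy between the separate, relaxed molecules of the two sides at ωB97M-V/def2-TZVP//B3LYP-D3(BJ)/def2-SVP in the gas phase. The ring with five fluorines carries a reaction energy for the pentafluorophenyl member of -24.6 kcal/mol in electronic energy between the separate, relaxed molecules of the two sides at ωB97M-V/def2-TZVP//B3LYP-D3(BJ)/def2-SVP in the gas phase.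

Energies describe the two ends and the summit, but what does the transition state itself look like? One length can be read across every member, the breaking O7-H7 bond. The saturated groups show O7-H7 at 1.16 Å at the transition state of the dimethoxymethyl member, O7-H7 at 1.15 Å at the transition state of the cyclopentyl member and O7-H7 at 1.16 Å at the transition state of the methyl member. The two methoxy rings show O7-H7 at 1.18 Å at the transition state of the 3-methoxyphenyl member and O7-H7 at 1.18 Å at the transition state of the 4-methoxyphenyl member. The chloro and ester rings show O7-H7 at 1.20 Å at the transition state of the 3-chlorophenyl member and O7-H7 at 1.20 Å at the transition state of the 4-(methoxycarbonyl)phenyl member. The optimised structure with five fluorines has O7-H7 at 1.21 Å at the transition state of the pentafluorophenyl member.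

A length covers one bond, so how evenly do all three change? That question needs a definition: the bond orders are of Wiberg's kind, in the IAO basis, at B3LYP-D3(BJ)/def2-SVP. Taking the pentafluorophenyl member, C3-H7 has covered 41% of the way to its product bond order at the transition state of the pentafluorophenyl member, C6-S2 has covered 42% of the way to its product bond order and O7-H7 has covered 42% of the way to its product bond order. For the hydrogen in transit, O7-H7 and C3-H7 are about equally far along at the transition state of the pentafluorophenyl member. In the cyclopentyl member, on average the three forming and breaking bonds stand at 40% of their change in bond order at the transition state of the cyclopentyl member. One figure for evenness remains to be asked for, and the calculation has a synchronicity of 0.99 at the transition state of the pentafluorophenyl member and a synchronicity of 0.92 at the transition state of the cyclopentyl member.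

Where on the path do these two transition states stand? The transition state of the pentafluorophenyl member is central, and the transition state of the cyclopentyl member is early.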